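The four-membered ring in `CCC/C(C)=[C:1]1/[CH2:3][C:2](=O)[O:6]1>>CCCC(C)=[C:1]=[O:6].O=[C:2]=[CH2:3]` consists of C1, C3, C2 and O6. C2 bears the carbonyl oxygen, C3 is a methylene group, and O6 bridges C2 and C1. C1 bears the exocyclic double bond to a carbon that carries a methyl and a propyl group. Comparing the two sides of the arrow, C3-C1 and C2-O6 break. C3-C2 rises to a double bond, and O6-C1 rises to a double bond. The methyl and propyl groups leave in the ketene that contains C1 and O6, while C2 and C3 form the other ketene.

The step drawn here, read from left to right, is a [2+2] cycloreversion of a 4-alkylidene beta-lactone to two ketenes.

How high is the saddle point between these two ends? And what becomes of that height when the kind of energy, the level of theory or the medium is changed?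

The level is ωB97M-V/def2-TZVP//B3LYP-D3(BJ)/def2-SVP in the gas phase and the energies are given in electronic energy, unless something else is named; a barrier is counted from the reactant at its lowest located minimum. For this step, the calculation gives a barrier of 54.8 kcal/mol in electronic energy above the reactant at its lowest located minimum at ωB97M-V/def2-TZVP//B3LYP-D3(BJ)/def2-SVP in the gas phase. The next kind of energy brings a barrier of 51.8 kcal/mol in electronic energy with zero-point energy above the reactant at its lowest located minimum at ωB97M-V/def2-TZVP//B3LYP-D3(BJ)/def2-SVP in the gas phase. The enthalpy of activation is the difference in enthalpy between the transition state and the reactant. The step has a barrier of 52.2 kcal/mol in enthalpy above the reactant at its lowest located minimum at ωB97M-V/def2-TZVP//B3LYP-D3(BJ)/def2-SVP in the gas phase. Free energy comes next, with a barrier of 51.1 kcal/mol in free energy (harmonic, 1 atm) above the reactant at its lowest located minimum at ωB97M-V/def2-TZVP//B3LYP-D3(BJ)/def2-SVP in the gas phase. A separate treatment of the low modes leads to a barrier of 51.3 kcal/mol in free energy (low modes after Grimme, 1 atm) above the reactant at its lowest located minimum at ωB97M-V/def2-TZVP//B3LYP-D3(BJ)/def2-SVP in the gas phase. The choice of standard state remains, and it gives a barrier of 51.1 kcal/mol in free energy (harmonic, 1 M) above the reactant at its lowest located minimum at ωB97M-V/def2-TZVP//B3LYP-D3(BJ)/def2-SVP in the gas phase. With the low modes treated separately, the same choice gives a barrier of 51.3 kcal/mol in free energy (low modes after Grimme, 1 M) above the reactant at its lowest located minimum at ωB97M-V/def2-TZVP//B3LYP-D3(BJ)/def2-SVP in the gas phase.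

The same geometries can also be carried to other levels. Side by side, the barrier in electronic energy above the reactant at its lowest located minimum in the gas phase, always with the saddle point and the minima on both sides as optimised at B3LYP-D3(BJ)/def2-SVP, comes to 52.1 kcal/mol at B3LYP-D3(BJ)/def2-SVP, 52.6 kcal/mol at B3LYP-D3(BJ)/6-31G(d), 47.7 kcal/mol at B3LYP-D3(BJ)/def2-TZVP, 54.3 kcal/mol at ωB97X-D/6-311+G(d,p) and 54.8 kcal/mol at ωB97M-V/def2-TZVP. Each shift can then be read against the level of the geometries. First, in electronic energy in the gas phase, the change from B3LYP-D3(BJ)/def2-SVP to B3LYP-D3(BJ)/6-31G(d)//B3LYP-D3(BJ)/def2-SVP moves the barrier, counted from the reactant at its lowest located minimum, by 0.5 kcal/mol, which counts as about the same. Next, in electronic energy in the gas phase, the change from B3LYP-D3(BJ)/def2-SVP to B3LYP-D3(BJ)/def2-TZVP//B3LYP-D3(BJ)/def2-SVP lowers the barrier, counted from the reactant at its lowest located minimum, by 4.4 kcal/mol. Then, in electronic energy in the gas phase, the change from B3LYP-D3(BJ)/def2-SVP to ωB97X-D/6-311+G(d,p)//B3LYP-D3(BJ)/def2-SVP raises the barrier, counted from the reactant at its lowest located minimum, by 2.2 kcal/mol.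

Two continuum treatments of each of two solvents come last. Going from the gas phase to a conductor-like polarizable continuum model of acetonitrile at B3LYP-D3(BJ)/def2-SVP, in electronic energy, lowers the barrier, counted from the reactant at its lowest located minimum, by 5.1 kcal/mol, and going from the gas phase to the SMD (solvation model based on density) continuum model of acetonitrile at B3LYP-D3(BJ)/def2-SVP, in electronic energy, lowers the barrier, counted from the reactant at its lowest located minimum, by 4.5 kcal/mol. Likewise, going from the gas phase to a conductor-like polarizable continuum model of toluene at B3LYP-D3(BJ)/def2-SVP, in electronic energy, lowers the barrier, counted from the reactant at its lowest located minimum, by 2.6 kcal/mol, and going from the gas phase to the SMD (solvation model based on density) continuum model of toluene at B3LYP-D3(BJ)/def2-SVP, in electronic energy, lowers the barrier, counted from the reactant at its lowest located minimum, by 1.6 kcal/mol.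

Where does the step lead? The path has a reaction energy in electronic energy between the minima at the two ends of the path at B3LYP-D3(BJ)/def2-SVP in the gas phase that comes to 27.6 kcal/mol. The step has a reaction energy in electronic energy between the minima at the two ends of the path at ωB97M-V/def2-TZVP//B3LYP-D3(BJ)/def2-SVP in the gas phase that comes to 28.8 kcal/mol.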